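`CC(C)(C)[CH2:9]/[CH:2]=[CH:3]\[CH:6]=[CH:4]/[C:8](Cl)=[CH2:7]`

Look at the two ends of the chain. C9 carries a tert-butyl group, the hydrogen H9 and a second hydrogen, and it is joined to C2. At the far end stands C7, a methylene end, and right next to it sits C8, which carries the chlorine. Now write the step down: `CC(C)(C)[CH2:9]/[CH:2]=[CH:3]\[CH:6]=[CH:4]/[C:8](Cl)=[CH2:7]>>CC(C)(C)/[CH:9]=[CH:2]/[CH:3]=[CH:6]\[CH:4]=[C:8](\Cl)[CH3:7]`. The step drawn here, read from left to right, is a [1,7]-sigmatropic hydrogen shift.

What has to change? H9-C9 breaks and H9-C7 forms. Along the chain, C9-C2 rises to a double bond, and so do C3-C6 and C4-C8. C2-C3 drops to a single bond, and so do C6-C4 and C8-C7.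

Now for your questions. How high is the barrier of this saddle point? From which point do you count it? And what happens to the number when you keep the structures and change the level?

Before any energy, you need the convention: unless something else is named, an energy here is an electronic energy at ωB97M-V/def2-TZVP on geometries from B3LYP-D3(BJ)/def2-SVP in the gas phase, and a barrier is counted from the reactant at its lowest located minimum. For this hydrogen shift, the calculation arrives at a barrier in electronic energy above the reactant at its lowest located minimum at ωB97M-V/def2-TZVP//B3LYP-D3(BJ)/def2-SVP in the gas phase that comes to 23.3 kcal/mol.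

Is there another place to start the count? Yes: the minimum at the reactant end of the path is a starting point of its own. The step then has a barrier in electronic energy above the minimum at the reactant end of the path at ωB97M-V/def2-TZVP//B3LYP-D3(BJ)/def2-SVP in the gas phase that comes to 22.5 kcal/mol.

Next, the level. What does each one give on the same structures? Keeping the structures of the saddle point and of the minima on both sides as B3LYP-D3(BJ)/def2-SVP gave them, the barrier in electronic energy above the reactant at its lowest located minimum in the gas phase is 18.1 kcal/mol at B3LYP-D3(BJ)/def2-SVP, 20.4 kcal/mol at B3LYP/6-31G(d), 19.4 kcal/mol at B3LYP-D3(BJ)/def2-TZVP, 16.0 kcal/mol at PBE0-D3(BJ)/def2-SVP and 23.3 kcal/mol at ωB97M-V/def2-TZVP.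

Now set each of them against the level that made the geometries. Begin with the basis set and functional of the older pairing: going from B3LYP-D3(BJ)/def2-SVP to B3LYP/6-31G(d)//B3LYP-D3(BJ)/def2-SVP, in electronic energy in the gas phase, raises the barrier, counted from the reactant at its lowest located minimum, by 2.3 kcal/mol. Stay with the same comparison for the next case: going from B3LYP-D3(BJ)/def2-SVP to B3LYP-D3(BJ)/def2-TZVP//B3LYP-D3(BJ)/def2-SVP, in electronic energy in the gas phase, raises the barrier, counted from the reactant at its lowest located minimum, by 1.3 kcal/mol. And the remaining case? Going from B3LYP-D3(BJ)/def2-SVP to PBE0-D3(BJ)/def2-SVP//B3LYP-D3(BJ)/def2-SVP, in electronic energy in the gas phase, lowers the barrier, counted from the reactant at its lowest located minimum, by 2.1 kcal/mol.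

Where does the step lead? The step comes with a reaction energy in electronic energy between the minima at the two ends of the path at B3LYP-D3(BJ)/def2-SVP in the gas phase that comes to -4.1 kcal/mol. It ends with a reaction energy in electronic energy between the minima at the two ends of the path at ωB97M-V/def2-TZVP//B3LYP-D3(BJ)/def2-SVP in the gas phase that comes to -3.2 kcal/mol.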